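`C=[C:2](C#N)[CH2:3][O:4][C:6](N)=O`

The ring of four reacting atoms at the saddle point is made up of C2, C3, O4 and C6 of the reaction `C=[C:2](C#N)[CH2:3][O:4][C:6](N)=O>>[O:4]=[CH2:3].C=[C:2](C#N)[C:6](N)=O`. In this step a carbon-carbon bond forms, a carbon-carbon bond breaks, a carbon-oxygen bond breaks and a carbon-oxygen single bond becomes a double bond; the steps of its class, steps that start from one molecule, taken from two public data sets and computed anew, all share this pattern of bonds between the same elements. For the class it counts which bonds change and which of them share an atom, nothing else in the molecule; no member has more than 10 non-hydrogen atoms. The reactant is an open-chain carbamate ester with a cyano-substituted allyl group on oxygen. C2 is an alkene carbon: it carries a terminal methylene through its double bond, a cyano group through a single bond, and C3. C3 is a saturated carbon with two hydrogens, bonded to C2 and to O4. O4 is the singly bonded oxygen of the carbamate, the link between C3 and C6. C6 is the carbonyl carbon of that group, and it bears the carbonyl oxygen and an amino group. In the drawing, C2 and C6 stand three bonds apart along the chain, joined through C3 and O4. A new C6-C2 bond forms between these two atoms, C3-C2 breaks, and C6-O4 breaks. C3-O4 rises to a double bond. The one molecule gives two products. One is formaldehyde, made of C3, O4 and the two hydrogens of C3. The other is an acrylamide in which C2 bears C6, now the carbonyl carbon of a primary amide, in the place of C3. In this class one molecule passes through the saddle point; its barriers here are measured from the minimum at the reactant end of the path, at B3LYP-D3(BJ)/def2-SVP, on that level's own geometries and harmonic frequencies, the gas ideal at 1 atm, 298.15 K. To the electronic barrier are added the changes in zero-point energy and thermal enthalpy and the entropy term, which is minus the temperature times the change in entropy. This step's barrier is 93.4 kcal/mol in electronic energy and 90.7 kcal/mol in free energy: a correction of -2.7 kcal/mol. Among 101 steps of this class the correction runs from -4.7 kcal/mol to -1.3 kcal/mol in four cases of five, with -2.6 kcal/mol as its median; the step told here lies inside that range. With 2.6 kcal/mol taken off, the electronic barrier met the barrier in free energy within 2.1 kcal/mol in at least four of five counted steps; the same serves for a further step of the class. Checked on this step itself: 90.8 kcal/mol from the rule, 90.7 kcal/mol from the calculation, a distance of 0.1 kcal/mol, inside the margin.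

How often such an estimate holds was counted on some computed cases of the class; for further cases it may hold less often.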